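How high is the barrier for this amide to turn about its axis? Begin with the drawing. `c1(cc(-c2c(C)c(-c3cc(c(C)cc3)C)[c:4]([NH:3][C:5](=[O:6])[c:1]3ccccc3)c(c2[C@@H](OC(C)(C)C)C(O)=O)C)ccc1C)C` Find N3, which holds H3 and the ring carbon C4, and follow it to C5, which holds O6 and the phenyl carbon C1. The moving part is C5-N3, and the ring holding C4 is flanked by a methyl group and a dimethylphenyl group. The motion is a turn about the carbon-nitrogen bond in an N-aryl amide. Which atoms swap sides as it turns? C4 and H3 trade places: C4 is on the side of O6 in the first minimum, H3 in the second minimum. Both energies and geometries stem from OrbMol v2, which is a neural network potential.

A forecaster saw the kind of step, the drawing and a short note on the start, and no number. The forecaster read C5-N3 as the partial double bond of a secondary amide, with the start holding the two large groups in the usual trans arrangement and the end forcing both rings onto the same side. Flanked on both sides, the ring on N3 had to stand nearly perpendicular to the amide plane, which left the nitrogen lone pair with less competition and pushed the barrier a little above that of a flat anilide. The phenyl on C5, donating into the carbonyl, slightly weakened the amide resonance and pulled the other way, and the gas phase offered no stabilisation of the polar planar form, leaving the forecaster with a moderate barrier. At the saddle the forecaster pictured resonance lost, N3 turning pyramidal and the axis stretching. The end form was judged less stable for the crowding between the rings, with part of the cost won back by dispersion as the two rings lay face to face. The distant acid and tert-butoxy arm seemed to add little, beyond perhaps a weak contact with O6 in the start.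

What did the calculation find? Gas-phase electronic energy is meant, counted from the first minimum. It gives a saddle point 16.7 kcal/mol above the start. The barrier comes from one starting conformer. On the barrier the forecaster gave 17.0 kcal/mol, which is 0.3 kcal/mol too high. And the end of the step? The step ends 1.7 kcal/mol above its start. That leaves a return barrier of 15.0 kcal/mol. The guess for the end minus the start, 3.0 kcal/mol, came out 1.3 kcal/mol too high.

Now look at the axis itself. C5-N3 measures 1.45 Å at the saddle point, against 1.37 Å in the first minimum and 1.37 Å in the second minimum. The guess of 1.44 Å for the axis at the transition state turned out 0.01 Å too short. What about the nitrogen? The angle sum at N3 reads about 325° in the transition state, against 350° in the first minimum and 359° in the second minimum. How far do the atoms swing? The dihedral angle O6-C5-N3-C4 passes from about 15° in the first minimum to -80° in the transition state and to about 180° in the second minimum. The dihedral angle O6-C5-N3-H3 reads 36° at the saddle point, against about 160° in the first minimum and about -15° in the second minimum. At the transition state C4 and H3 straddle the carbonyl plane and lean toward O6. In the first minimum C5-O6 is 1.22 Å, at the transition state 1.21 Å, in the second minimum 1.22 Å. Does the phenyl take part? A turn about C5-C1 comes with the motion, and C5-C1 runs from 1.50 Å through 1.49 Å at the saddle point to 1.50 Å. OrbMol v2 was trained to match ωB97M-V/def2-TZVPD. Which routes over the top do you have here? Only one of the two ways over the top was calculated.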